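The skeleton stays the same on both sides of this step. No bond forms or breaks, and start and end are drawn alike. I look at the molecule: `CC(C)C1=CC[C@H:1]([C:2](=[O:6])[NH:7][c:5]2sc(-c3ccc(Cl)cc3)c[n:4]2)[C@@]12C=CC(=O)CC2`. I begin at C1, a carbon of a five-membered ring. That ring also holds an alkene carrying an isopropyl group. Beside C1 sits a spiro carbon, shared with a six-membered ring that contains an enone. C1 carries C2, the carbonyl carbon, and O6 sits on C2. C2 is bonded to N7. N7 holds H7 and C5. C5 belongs to a thiazole ring, with N4 on one side and sulfur on the other, and that ring carries a para-chlorophenyl group. The motion is a rotation around the bond from carbon to nitrogen of an N-aryl amide. At one end of this axis stand O6 and C1. At the other end stand H7 and C5. Energies and geometries were produced by OrbMol v2 (a neural network potential). The drawing leaves me with questions. Which group faces O6 at each end of the step? How do the two groups on N7 pass O6? Does C2-N7 stretch during the turn? Does N7 stay flat, or does it fold? Does the thiazole ring stay still? What does the climb cost?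

I take the sides first. In the starting form C5 stands on the side of O6, and in the final form H7 does. The dihedral angle O6-C2-N7-H7 runs from about 175° in the starting form to 76° at the top of the barrier and to about 0° in the final form. The dihedral angle O6-C2-N7-C5 moves from about 5° through -62° at the top of the barrier to about 175°. At the top of the barrier both groups on N7 lean toward O6, one on each face of the carbonyl plane. Now I read the bonds around C2. In the starting form C2-N7 is 1.37 Å, at the top of the barrier 1.46 Å, in the final form 1.39 Å. C2-O6 goes from 1.22 Å in the starting form to 1.19 Å at the top of the barrier and to 1.21 Å in the final form. C2-C1 goes from 1.52 Å through 1.51 Å at the top of the barrier to 1.52 Å. Then I turn to the nitrogen. The sum of the three bond angles at N7 is 360° in the starting form, about 345° at the top of the barrier and 360° in the final form. Next I look at the thiazole ring. N7-C5 turns as well on the way. At the top of the barrier the departure from flat about N7-C5 comes to about 30°; it is about 5° in the starting form and about 75° in the final form. Now I come to the energies. Barriers start from the starting form, in gas-phase electronic energy. The molecule faces a climb of 20.3 kcal/mol to the saddle point. The path was traced from one initial conformer. Counted from the start, the final form is 10.0 kcal/mol higher. The potential approximates ωB97M-V in def2-TZVPD. The same saddle point gives a barrier of 10.3 kcal/mol for the way back. Just one of the two paths over the top was computed.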